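In `C1CC1[NH2+:5][BH3-:4].CCC[N:2]=[CH2:8]>>C1CC1[NH:5][BH2:4].CCC[NH:2][CH3:8]`, H5-N2 and H4-C8 have to form, and H5-N5 and B4-H4 have to break. As drawn, from left to right, this step is a transfer of two hydrogens from an amine borane to an imine. The amine borane `[BH3-:4][NH2+:5]C1CC1` carries a cyclopropyl group on its nitrogen, N5, and that nitrogen is joined to boron, B4. As drawn, N5 bears a formal plus charge and B4 a formal minus charge, and the molecule as a whole is neutral. H5 is one of two hydrogens on N5, the atom with the plus charge, and H4 is one of three hydrogens on B4, the atom with the minus charge. The imine `[CH2:8]=[N:2]CCC` has a propyl group on N2 and a methylene end at C8, and it is drawn with no formal charges. Its reacting atoms are the two ends of the double bond, N2 and C8. On the product side, `[BH2:4][NH:5]C1CC1` has one hydrogen on N5 and two on B4, and both atoms are drawn without a formal charge. The second product, `CCC[NH:2][CH3:8]`, is a secondary amine: the former H5 now stands on N2, and C8, with the former H4 on it, is a methyl group. C8-N2 drops to a single bond. The two hydrogens in play start on neighbouring atoms of one molecule and end on neighbouring atoms of the other. Everything here is at B3LYP-D3(BJ)/def2-SVP in the gas phase, the geometries and harmonic frequencies too; the class is one in which two molecules become two others; the two reaction energies told here are taken between the separate, relaxed molecules of the two sides, as the product side's energy less the reactant side's; each species counts as an ideal gas at 1 atm, 298.15 K. The correction of this step is +1.5 kcal/mol: its reaction energy is -30.3 kcal/mol in electronic energy and -28.8 kcal/mol in free energy. By itself the entropy term is +0.2 kcal/mol: no molecule is gained or lost, so little free motion is traded for vibration or back; beside the entropy term stands +1.3 kcal/mol of zero-point energy and thermal enthalpy. Taking every class together, over 2,071 computed steps in which two molecules become two others, none larger than 23 non-hydrogen atoms, around a median of +1.9 kcal/mol, four in five of the corrections lie from +0.1 kcal/mol to +3.7 kcal/mol; without a class to go by, the estimate is the electronic reaction energy plus 1.9 kcal/mol, give or take 1.8 kcal/mol. A step run backwards has the opposite correction, though, so that estimate holds only for steps like those counted. Set apart as this class, 127 counted steps show a median correction of +1.8 kcal/mol, with +1.1 kcal/mol to +2.8 kcal/mol for four in five; this step's own correction lies inside that range. The class's rule gives a further step's reaction energy in free energy as its electronic reaction energy plus 1.8 kcal/mol, give or take 1.0 kcal/mol, that range's farthest reach from its median; the margins told here describe the correction's spread, not the reaction energy's accuracy. The coarser rule, worked on this step, gives -28.4 kcal/mol where the calculation has -28.8 kcal/mol: 0.4 kcal/mol apart, inside the coarser rule's margin of 1.8 kcal/mol. The class's rule yields -30.3 kcal/mol plus 1.8 kcal/mol, that is -28.5 kcal/mol, and leaves 0.3 kcal/mol to the computed -28.8 kcal/mol: inside the class's margin of 1.0 kcal/mol; of the two the class's rule lands nearer.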